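Student: How high is the barrier when `CC[S-:8]` meets `C[CH:7](C)[Br:2]`, and what does the transition state look like?

Tutor: Let us begin the way somebody would who has only the drawings. The forecaster thought at once of a substitution in which the sulfur comes in opposite the bromide. The drawings themselves say this much: S8 carries the formal negative charge, C7 carries two methyl groups, one hydrogen and the bromine, and on the product side the bromine has left as an anion. S8-C7 is the new bond, and C7-Br2 breaks. For the names used below, partner A is `CC[S-:8]`, which bears S8, and partner B is `C[CH:7](C)[Br:2]`, which bears Br2 and C7.

Now the reasoning toward the barrier. The forecaster reasoned that a soft, polarizable sulfur anion and a good leaving group are a well-matched pair. It thought that the two methyl groups on the central carbon would make the approach somewhat more costly than at a primary carbon. The forecaster assumed that the medium would grip the anion less tightly than a protic one would, and that bringing two molecules into one would add a further cost in free energy. From these considerations a barrier of middling height was expected.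

Then the geometry. The forecaster pictured both partial bonds as stretched beyond their normal lengths by like fractions. The breaking bond should then stand somewhat beyond its length in the starting bromide, and the incoming sulfur should sit somewhat beyond the length of a finished bond. Neither bond was expected to outweigh the other, and the forecaster concluded that the transition state would be central.

Now we can turn to the optimised saddle point and take the bonds one at a time. It is a true saddle point, with a single imaginary frequency of 339i cm-1. For reference, the finished sulfide has S8-C7 measuring 1.85 Å at the product end of the path. On the sulfur side the saddle point shows S8-C7 measuring 2.89 Å at the transition state. The forecast of 2.35 Å for S8-C7 is 0.54 Å shorter than the calculated value.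

The bromine side comes next. The starting bromide has C7-Br2 measuring 2.03 Å at the reactant end of the path, and the stretched structure has C7-Br2 measuring 2.53 Å at the transition state. About this distance, the forecast of 2.45 Å for C7-Br2 is 0.08 Å shorter than the calculated value and counts as a hit.

Lengths are one way of asking how far each bond has come; bond orders are another. A word on definitions: the bond orders are of Wiberg's kind, in the IAO basis and the charges are IAO charges, at B3LYP-D3(BJ)/ma-def2-SVP (with p functions on hydrogen). By that count the structure holds an S8-C7 bond order of 0.26 at the transition state and a C7-Br2 bond order of 0.45. Expressed as progress, S8-C7 has made 26% of its change in bond order, while C7-Br2 has made 50% of its change in bond order. In both stretch and bond order, the two partial bonds are less evenly matched than the forecaster expected. You can also take the two bonds as a pair: on average the two forming and breaking bonds stand at 38% of their change in bond order. That brings us to where the saddle point lies along the way from reactants to products: the blind forecast that the transition state would be central does not hold: the transition state is early.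

What remains is your first question, the height. Before any energy, the conventions: the level is ωB97M-V/def2-TZVP//B3LYP-D3(BJ)/ma-def2-SVP (with p functions on hydrogen) in a conductor-like polarizable continuum model of acetonitrile and the energies are given in free energy (low modes after Grimme, 1 M), unless something else is named; a barrier is counted from the separated molecules; the geometries were optimised in that medium too. It helps to see where the electronic cost lies, and here the 0.0 kcal/mol of electronic energy to distort partner A, the 14.1 kcal/mol of electronic energy to distort partner B and the electronic interaction energy of -6.3 kcal/mol between them add up to the barrier of 7.8 kcal/mol in electronic energy above the separated molecules at B3LYP-D3(BJ)/ma-def2-SVP (with p functions on hydrogen) in a conductor-like polarizable continuum model of acetonitrile. The overall change from one side of the equation to the other is a reaction energy of -32.9 kcal/mol in free energy (low modes after Grimme, 1 M) between the separate, relaxed molecules of the two sides at ωB97M-V/def2-TZVP//B3LYP-D3(BJ)/ma-def2-SVP (with p functions on hydrogen) in a conductor-like polarizable continuum model of acetonitrile. For the climb itself the computation yields a barrier in free energy (low modes after Grimme, 1 M) above the separated molecules at ωB97M-V/def2-TZVP//B3LYP-D3(BJ)/ma-def2-SVP (with p functions on hydrogen) in a conductor-like polarizable continuum model of acetonitrile that comes to 20.7 kcal/mol. As to that height, the blind forecast of 18.0 kcal/mol for the barrier in free energy (low modes after Grimme, 1 M) above the separated molecules at ωB97M-V/def2-TZVP//B3LYP-D3(BJ)/ma-def2-SVP (with p functions on hydrogen) in a conductor-like polarizable continuum model of acetonitrile lies 2.7 kcal/mol under the calculated value.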